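`O=C[c:3]1[cH:6][cH:9]o[cH:2]1.C1CC1[CH:8]=[O:1]`

The bonds that change lie in a ring of six reacting atoms: C2, C3, C6 and C9 of the furan `O=C[c:3]1[cH:6][cH:9]o[cH:2]1`, and C8 and O1 of the aldehyde group in `C1CC1[CH:8]=[O:1]`. The furan carries a formyl group on C3, and the ring oxygen links C2 to C9. The aldehyde carbon C8 carries a cyclopropyl ring. In the product `O=C[C:3]1=[CH:6][C@H:9]2O[C@@H:2]1[C@@H:8](C1CC1)[O:1]2` two new bonds are drawn. C2-C8 forms, and C9-O1 forms. Inside the former furan, C3-C6 rises to a double bond, while C2-C3 drops to a single bond and C6-C9 drops to a single bond. C8-O1 drops to a single bond as well. The furan oxygen stays bonded to C2 and C9 and becomes a bridge across the new six-membered ring. The arrangement at the saddle point is endo.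

One saddle point connects these structures, yet its height can be quoted in several ways. How high is the barrier, and from where is it counted? How does the number respond when the same geometries are evaluated with another functional and basis set?

A convention comes before any number: what follows is electronic energy at ωB97M-V/def2-TZVP on geometries from B3LYP-D3(BJ)/def2-SVP in the gas phase wherever nothing else is named, with each barrier counted from the separated molecules. On that convention the cycloaddition has a 29.0 kcal/mol barrier in electronic energy above the separated molecules at ωB97M-V/def2-TZVP//B3LYP-D3(BJ)/def2-SVP in the gas phase.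

The geometries can then be held fixed while the energy is re-evaluated. In that comparison, keeping the structures of the saddle point and of the minima on both sides as B3LYP-D3(BJ)/def2-SVP gave them, the barrier in electronic energy above the separated molecules in the gas phase is 27.1 kcal/mol at B3LYP-D3(BJ)/def2-SVP, 33.6 kcal/mol at B3LYP/6-31G(d), 25.9 kcal/mol at PBE0-D3(BJ)/def2-TZVP, 28.4 kcal/mol at ωB97X-D/def2-SVP and 29.0 kcal/mol at ωB97M-V/def2-TZVP.

Each alternative can also be referred to the level that produced the geometry. For the first of them, going from B3LYP-D3(BJ)/def2-SVP to B3LYP/6-31G(d)//B3LYP-D3(BJ)/def2-SVP, in electronic energy in the gas phase, raises the barrier, counted from the separated molecules, by 6.5 kcal/mol. With a different functional and a triple-zeta basis, going from B3LYP-D3(BJ)/def2-SVP to PBE0-D3(BJ)/def2-TZVP//B3LYP-D3(BJ)/def2-SVP, in electronic energy in the gas phase, lowers the barrier, counted from the separated molecules, by 1.2 kcal/mol. For the remaining case in which only the functional is exchanged, going from B3LYP-D3(BJ)/def2-SVP to ωB97X-D/def2-SVP//B3LYP-D3(BJ)/def2-SVP, in electronic energy in the gas phase, raises the barrier, counted from the separated molecules, by 1.2 kcal/mol.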